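`O=[C:1]1[CH2:3][C@:5](c2ccccc2)(C2CCC2)[O:8]1`

A: The bonds at stake are C3-C1, C5-O8, C3-C5 and O8-C1, all in this one step: `O=[C:1]1[CH2:3][C@:5](c2ccccc2)(C2CCC2)[O:8]1>>O=[C:1]=[O:8].c1ccc([C:5](C2CCC2)=[CH2:3])cc1`.

B: What do the drawn structures ask of each of them?

A: C3-C1 breaks and C5-O8 breaks. C3-C5 rises to a double bond, and O8-C1 rises to a double bond.

B: And what carries those atoms on the left?

A: The ring on the left has four atoms, C1, C3, C5 and O8. C1 also bears a carbonyl oxygen, C3 is a methylene, and C5 carries a phenyl group and a cyclobutyl group. On the right stand two separate molecules: carbon dioxide, which holds C1 and O8, and an alkene, in which C3 is the methylene end and C5 keeps both of its groups.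

A: The step drawn here, read from left to right, is a loss of carbon dioxide from a beta-lactone ([2+2] cycloreversion to an alkene).

B: Where do the structures come from?

A: The saddle point and the minima on both sides were optimised at B3LYP-D3(BJ)/def2-SVP. Every other level is a single point on those geometries.

B: Then two things are open. How high is the barrier at the geometry's own level, and how far does the number differ from level to level?

A: Unless something else is named, an energy here is an electronic energy at B3LYP-D3(BJ)/def2-SVP in the gas phase, and a barrier is counted from the reactant at its lowest located minimum. Take the differences now, beginning with the two levels that keep the basis set of the optimisation. For the one, in electronic energy in the gas phase, the change from B3LYP-D3(BJ)/def2-SVP to PBE0-D3(BJ)/def2-SVP//B3LYP-D3(BJ)/def2-SVP raises the barrier, counted from the reactant at its lowest located minimum, by 5.5 kcal/mol.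

B: And the other?

A: In electronic energy in the gas phase, the change from B3LYP-D3(BJ)/def2-SVP to ωB97X-D/def2-SVP//B3LYP-D3(BJ)/def2-SVP raises the barrier, counted from the reactant at its lowest located minimum, by 8.5 kcal/mol.

B: Now a level with a basis set of its own?

A: In electronic energy in the gas phase, the change from B3LYP-D3(BJ)/def2-SVP to ωB97M-V/def2-TZVP//B3LYP-D3(BJ)/def2-SVP raises the barrier, counted from the reactant at its lowest located minimum, by 5.8 kcal/mol.

B: One remains.

A: In electronic energy in the gas phase, the change from B3LYP-D3(BJ)/def2-SVP to M06-2X/6-31G(d)//B3LYP-D3(BJ)/def2-SVP raises the barrier, counted from the reactant at its lowest located minimum, by 9.4 kcal/mol.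

B: What are the barriers themselves, starting from the geometry's own level?

A: Breaking C3-C1 and C5-O8 in this step costs a barrier of 32.0 kcal/mol in electronic energy above the reactant at its lowest located minimum at B3LYP-D3(BJ)/def2-SVP in the gas phase. In the same sequence as the differences, the single points begin with a barrier of 37.5 kcal/mol in electronic energy above the reactant at its lowest located minimum at PBE0-D3(BJ)/def2-SVP//B3LYP-D3(BJ)/def2-SVP in the gas phase.

B: Next?

A: Next comes a barrier of 40.5 kcal/mol in electronic energy above the reactant at its lowest located minimum at ωB97X-D/def2-SVP//B3LYP-D3(BJ)/def2-SVP in the gas phase.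

B: And the level with the other basis set?

A: There the saddle point stands at a barrier of 37.8 kcal/mol in electronic energy above the reactant at its lowest located minimum at ωB97M-V/def2-TZVP//B3LYP-D3(BJ)/def2-SVP in the gas phase. The remaining single point gives a barrier of 41.4 kcal/mol in electronic energy above the reactant at its lowest located minimum at M06-2X/6-31G(d)//B3LYP-D3(BJ)/def2-SVP in the gas phase.

B: What separates the two ends of the step, the ring on the left and the carbon dioxide and alkene on the right?

A: The geometry's own level gives a -6.5 kcal/mol reaction energy in electronic energy between the separate, relaxed molecules of the two sides at B3LYP-D3(BJ)/def2-SVP in the gas phase. The single points, in the same sequence, open with a 0.4 kcal/mol reaction energy in electronic energy between the separate, relaxed molecules of the two sides at PBE0-D3(BJ)/def2-SVP//B3LYP-D3(BJ)/def2-SVP in the gas phase.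

B: Go on.

A: Next comes a -2.0 kcal/mol reaction energy in electronic energy between the separate, relaxed molecules of the two sides at ωB97X-D/def2-SVP//B3LYP-D3(BJ)/def2-SVP in the gas phase. Then comes a -5.4 kcal/mol reaction energy in electronic energy between the separate, relaxed molecules of the two sides at ωB97M-V/def2-TZVP//B3LYP-D3(BJ)/def2-SVP in the gas phase. The remaining entry is a -1.2 kcal/mol reaction energy in electronic energy between the separate, relaxed molecules of the two sides at M06-2X/6-31G(d)//B3LYP-D3(BJ)/def2-SVP in the gas phase.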